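`CC(C)C[C@@:6]1(C)[CH:1]=[CH:4][CH2:2][S:9]1(=O)=O>>CC(C)C/[C:6](C)=[CH:1]/[CH:4]=[CH2:2].O=[S:9]=O`

`C[C@@:6]1(C2CC2)[CH:1]=[CH:4][CH2:2][S:9]1(=O)=O>>C/[C:6](C1CC1)=[CH:1]\[CH:4]=[CH2:2].O=[S:9]=O`

Each of the two reactions drawn here, read from left to right, is a cheletropic loss of sulfur dioxide from a 3-sulfolene to a diene.

Both reactants share one skeleton: a five-membered ring of four carbon atoms and one sulfur atom, with two oxygen atoms doubly bonded to the sulfur. Around this ring, S9 is bonded to the methylene carbon C2 and to the quaternary carbon C6, C2 is bonded to C4, and the ring double bond C1-C4 joins C4 to C1, which is bonded to C6. In the isobutyl member and the cyclopropyl member alike, C6-S9 and C2-S9 break in the same step, and the drawing shows no new bond between atoms that were unbonded. C6-C1 rises to a double bond, C4-C2 rises to a double bond, and C1-C4 drops to a single bond. C6 carries a methyl group in both members. The one group that is changed is the second substituent on C6: an isobutyl group, joined through its methylene carbon, in the isobutyl member, and a cyclopropyl group, joined through a ring carbon, in the cyclopropyl member. This group stands directly on C6, an end of the breaking bond C6-S9. Each reaction gives sulfur dioxide and an open-chain diene whose chain ends in the methylene carbon C2.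

No structure is optimised anew for the other kind of energy: geometries and harmonic frequencies are those of B3LYP-D3(BJ)/def2-SVP; the level B3LYP-D3(BJ)/def2-SVP and the gas phase hold for every barrier here; gaps of 1.0 kcal/mol or less are left uncalled; the zero of both barriers is the reactant at its lowest located minimum; for the free energies every molecule counts as an ideal gas at 1 atm and 298.15 K. For the isobutyl member the barrier in electronic energy is 22.5 kcal/mol, for the cyclopropyl member it is 19.6 kcal/mol, a gap of 2.9 kcal/mol with the cyclopropyl member as the lower. The barriers in free energy are 19.4 kcal/mol for the isobutyl member and 17.0 kcal/mol for the cyclopropyl member: the two lie 2.4 kcal/mol apart, and the cyclopropyl member has the lower barrier. From electronic energy to free energy the isobutyl member's barrier moves by -3.1 kcal/mol and the cyclopropyl member's by -2.6 kcal/mol; the gap between the two, counted as the cyclopropyl member's barrier less the isobutyl member's, changes from -2.9 kcal/mol to -2.4 kcal/mol, by 0.5 kcal/mol. Among 397 counted pairs that 293 reactions of the class form, a single barrier moves by a median of 2.5 kcal/mol, the gap of a pair by a median of 0.4 kcal/mol, signs left aside; eight of ten gaps keep within 1.2 kcal/mol; 225 of the pairs have a gap that is called in electronic energy: in free energy the order is kept in 179 of these, turned round in none and too close to call in 46; the count holds this pair too. When a further pair of the class is taken up, the gap in free energy is usually found within 1.2 kcal/mol of the gap in electronic energy; a barrier by itself moves by 2.5 kcal/mol in the median, at least twice as far as a gap (0.4 kcal/mol); the 1.2 kcal/mol comes from the spread of the gaps' moves and holds nothing of the error of the harmonic treatment. This pair's gap moves by 0.5 kcal/mol, within the 1.2 kcal/mol that eight of ten keep; the cyclopropyl member has the lower barrier in electronic energy and in free energy alike: the order holds.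

How often such an estimate holds was counted on some computed cases of the class; for further cases it may hold less often.

On the same geometries the more reliable ωB97M-V/def2-TZVP gives electronic barriers of 36.0 kcal/mol for the isobutyl member and 34.4 kcal/mol for the cyclopropyl member.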